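A: Here is the step as drawn: `COc1cccc([C:1]2=[CH:6][CH2:8][C:5](=O)[O:3][C@H:2]2C)c1>>COc1cccc(/[C:1]([CH:6]=[CH2:8])=[CH:2]\C)c1.O=[C:5]=[O:3]`. The forecaster thought at once of six electrons shifting around the ring. It reasoned that C2-O3 and C8-C5 would break together while C5 and O3 became part of a linear carbon dioxide. It also expected C8, C6, C1 and C2 to relax into a conjugated diene.

B: What is the step called, and what stands where?

A: The step drawn here, read from left to right, is a retro-hetero-Diels-Alder loss of carbon dioxide from a 3,6-dihydro-2-pyranone to a diene.

A: The lactone ring has six members. C1 carries the methoxy-substituted aryl ring, C2 carries the methyl group, and C5 is the carbonyl carbon. Two bonds break, C2-O3 and C8-C5. C6-C1 drops to a single bond, and C1-C2 rises to a double bond. C8-C6 and O3-C5 each rise to a double bond as well.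

B: Two sigma bonds, then. What would tell them apart?

A: The forecaster reasoned that breaking C2-O3 would leave positive character on C2. That character should be allylic through the double bond between C1 and C6. The forecaster mistakenly took it to be benzylic at C1 as well, and judged the methoxy-substituted ring good at stabilizing it, but C1 is the middle carbon of the allyl unit, so the charge spreads neither onto C1 nor into that ring. The methyl group on C2 should help a little more.

B: And if C8-C5 went instead?

A: That would put the charge on what the forecaster took for a bare methylene carbon, probably wrongly, since C8 is allylic too. The forecaster judged this far less favorable.

B: What would that mean for the two lengths?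

A: The forecaster expected the carbon-oxygen bond to be stretched clearly more than the carbon-carbon bond. It pictured the carboxyl fragment bending toward linearity by then.

B: Where on the path would the transition state sit?

A: The forecaster assumed a strongly downhill course once the fragments separated. It concluded that the transition state would be central overall, with one bond stretched ahead of the other.

B: And what would the barrier hang on?

A: The forecaster argued that the barrier would depend mainly on how far the two sigma bonds must stretch before the new pi system and carbon dioxide began to pay back. On its mistaken benzylic premise, it also expected the aryl group to lower the barrier somewhat by stabilizing a polarized transition state.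

B: Now the optimised structures. Start with the carbon-oxygen bond.

A: The calculation has C2-O3 at 1.44 Å at the reactant end of the path and C2-O3 at 2.22 Å at the transition state. The forecast of 2.30 Å for C2-O3 is 0.08 Å longer than the calculated value and counts as a hit.

B: And the carbon-carbon bond?

A: The same path has C8-C5 at 1.52 Å at the reactant end of the path and C8-C5 at 1.76 Å at the transition state. For this bond, the forecast of 2.05 Å for C8-C5 is 0.29 Å longer than the calculated value.

B: Lengths are one measure. What else describes the saddle point?

A: By bond order is meant the Wiberg bond order in the IAO basis, by charge the IAO charge, at B3LYP-D3(BJ)/def2-SVP. The two breaking bonds show a C2-O3 bond order of 0.25 at the transition state and a C8-C5 bond order of 0.62. Along the carbon chain come a C8-C6 bond order of 1.29, a C1-C2 bond order of 1.40 and a C6-C1 bond order of 1.41. At the departing carboxyl end stands an O3-C5 bond order of 1.51.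

B: Put those on a scale from reactant to product.

A: C2-O3 has made 72% of its change in bond order, and C8-C5 has made 35% of its change in bond order. On average the two breaking bonds stand at 54% of their change in bond order. The blind forecast that the transition state would be central holds: this is a central transition state.

B: What about the sequence along the path?

A: Along the path C2-O3 changes before C8-C5, and the path runs in one stage. The saddle point has a synchronicity of 0.66 at the transition state.

B: That leaves the height of the climb.

A: The level is ωB97M-V/def2-TZVP//B3LYP-D3(BJ)/def2-SVP in the gas phase and the energies are given in electronic energy with zero-point energy, unless something else is named; a barrier is counted from the minimum at the reactant end of the path. The calculation gives a barrier in electronic energy with zero-point energy above the minimum at the reactant end of the path at ωB97M-V/def2-TZVP//B3LYP-D3(BJ)/def2-SVP in the gas phase that comes to 40.0 kcal/mol. The blind forecast of 36.0 kcal/mol for the barrier in electronic energy with zero-point energy above the minimum at the reactant end of the path at ωB97M-V/def2-TZVP//B3LYP-D3(BJ)/def2-SVP in the gas phase lies 4.0 kcal/mol under the calculated value.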